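The pentafluorophenyl member: `C[C:8]#[C:5]C.Fc1c(F)c(F)c([S:4][OH:6])c(F)c1F>>C/[CH:8]=[C:5](\C)[S@:4](c1c(F)c(F)c(F)c(F)c1F)=[O:6]`. The 3-methoxyphenyl member: `C[C:8]#[C:5]C.COc1cccc([S:4][OH:6])c1>>COc1cccc([S@:4](/[C:5](C)=[CH:8]/C)=[O:6])c1`.

One class holds both reactions shown: taken from left to right as drawn, either one is a syn addition of a sulfenic acid to an alkyne over five centres, giving the vinyl sulfoxide.

Both the pentafluorophenyl member and the 3-methoxyphenyl member have the same alkyne on the left-hand side, `C[C:8]#[C:5]C`, with a methyl group on each of the triple-bonded carbons C5 and C8. In both, the second molecule on that side is a sulfenic acid, in which S4 carries O6 and O6 carries H6. The right-hand side of each reaction is a single molecule, a vinyl sulfoxide. Two bonds stand there that the left-hand side lacks: C8-H6 and C5-S4 form. One bond is gone: O6-H6 breaks. C8-C5, drawn as a triple bond on the left-hand side, is drawn as a double bond on the right-hand side, and O6 is drawn doubly bonded to S4. The one group that is changed is the aryl group on S4. The pentafluorophenyl member has a six-membered ring with fluorine on all five remaining ring carbons. The 3-methoxyphenyl member has a six-membered ring with a methoxy group on a ring carbon, one ring carbon lying between it and the carbon bonded to S4. On both sides of each reaction the ring is bonded directly to S4, an atom whose bonds change. The fluorines and the methoxy group stand further off, on the ring.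

In the solvent model no structure is relaxed again: reactants and products stand as optimised in the gas phase; the four reaction energies are electronic energies, computed at B3LYP-D3(BJ)/def2-SVP; which member has the lower, that is the more negative, reaction energy is said only for differences above 1.0 kcal/mol; for both members the reaction energy is taken between the separate, relaxed molecules of the two sides, right-hand side less left-hand side. The pentafluorophenyl member's reaction energy in the gas phase amounts to -19.3 kcal/mol, the 3-methoxyphenyl member's to -22.6 kcal/mol; the two differ by 3.3 kcal/mol, with the 3-methoxyphenyl member the lower. In a conductor-like polarizable continuum model of toluene, -19.1 kcal/mol is computed as the reaction energy of the pentafluorophenyl member, -21.8 kcal/mol as that of the 3-methoxyphenyl member: a difference of 2.7 kcal/mol, and the 3-methoxyphenyl member lies lower. Run the 3-methoxyphenyl member's reaction forwards and the pentafluorophenyl member's backwards, on paper: the energy of that exchange is the 3-methoxyphenyl member's reaction energy less the pentafluorophenyl member's. On going from the gas phase to the conductor-like model of toluene the reaction energy of the pentafluorophenyl member shifts by +0.2 kcal/mol, the one of the 3-methoxyphenyl member by +0.8 kcal/mol; the difference was -3.3 kcal/mol and becomes -2.7 kcal/mol: a change of 0.6 kcal/mol. For 217 pairs from 172 reactions of the class, the median sizes are 0.5 kcal/mol for the shift of a reaction energy and 0.3 kcal/mol for the change of a difference; in eight pairs out of ten the change stays at 0.5 kcal/mol or less; ranking is possible in the gas phase for 144 pairs: in the conductor-like model of toluene the ranking comes out the same in 137, opposite in none, too close to call in 7; this pair is part of that count. In the case of one more pair from this class, carry the difference in the gas phase over unchanged; eight times out of ten the difference in the conductor-like model of toluene lies within 0.5 kcal/mol of that; the lower member stays the lower in 137 of 144 pairs that can be ranked; single reaction energies are shifted more, but less than twice as much: 0.5 kcal/mol against 0.3 kcal/mol in the median; what is measured is the change of medium, not the error of the continuum model. Carried over unchanged, this pair's difference would be off by 0.6 kcal/mol, outside the 0.5 kcal/mol allowed; in the gas phase as in the conductor-like model of toluene, the lower reaction energy belongs to the 3-methoxyphenyl member.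

How often such an estimate holds was counted on some computed cases of the class; for further cases it may hold less often.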